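`c1ccc([C@H]2C[C:3](=[O:5])c3c2cccc3N2CCCC2)cc1.[RuH:4]<-1<-2<-3<-4<-5<-6(<-[c]7(C(C)C)[cH]5[cH]4[c]1(C)[cH]3[cH]27)[O]CC[NH:6]6C`

Next to the metal Ru4 sit the hydride H4, the nitrogen N6 with its proton H6, an alkoxide oxygen and a ring ligand with an isopropyl group and a methyl group, and the partner of this complex is a ketone with the carbonyl carbon C3 and the oxygen O5: `c1ccc([C@H]2C[C:3](=[O:5])c3c2cccc3N2CCCC2)cc1.[RuH:4]<-1<-2<-3<-4<-5<-6(<-[c]7(C(C)C)[cH]5[cH]4[c]1(C)[cH]3[cH]27)[O]CC[NH:6]6C>>c1ccc([C@H]2C[C@H:3]([OH:5])c3c2cccc3N2CCCC2)cc1.[Ru:4]1<-2<-3<-4<-5<-6(<-[c]7([cH]2[cH]6[c]5(C)[cH]4[cH]73)C(C)C)[O]CC[N:6]1C`. In the starting complex Ru4 bears cymene and an amino alkoxide. The energies and coordinates come from OrbMol v2, a neural network potential. An ethylene bridge joins the alkoxide oxygen to N6, which also bears a methyl group, and this chain closes a chelate ring on the metal. In the ketone, C3 belongs to a ring fused to a benzene ring with a pyrrolidine group, and the same ring carries a phenyl group on a stereocentre. The step is the reduction of a carbonyl group by a ruthenium hydride and the amine bound beside it. As drawn, C3-H4 and O5-H6 form while Ru4-H4 and N6-H6 break. The atoms that travel are H4 and H6, the product is a secondary alcohol with a new stereocentre at C3, and the metal fragment keeps its ring ligand, its alkoxide oxygen and N6, now an amido nitrogen. On which side of the carbonyl group does H4 arrive? The aromatic ring on C3 points away from the ring ligand of Ru4, and the opposite arrangement was not computed. Does the path halt once H4 has moved alone? The path runs through to the alcohol, and it is less sure that no ion pair, with the hydride alone moved, lies on the way behind a saddle point of its own. Do the partners stay together at both ends of the step? At the start and at the end the two molecules make up a single complex. No bond lengths are given for the start and the end, as too few were checked. How far has each hydrogen travelled at the saddle point? The hydride still bridges metal and carbon at the transition state, nearer to carbon, while the proton is on the move. Ru4-H4 is 2.01 Å in the transition structure, and at the transition state C3-H4 comes to 1.21 Å. N6-H6 comes to 1.14 Å at the saddle point, and O5-H6 is 1.41 Å at the saddle. The angle Ru4-H4-C3 is 141° in the transition state, and the angle N6-H6-O5 measures 169° in the transition structure. O5-C3 comes to 1.33 Å in the transition state, and at the saddle point Ru4-N6 reads 2.12 Å. OrbMol v2 approximates ωB97M-V/def2-TZVPD; a small network taught at this level on similar steps corrected its electronic energies. Zero-point energy is left out of the electronic energies, and a hydrogen moves in this step. Barriers count from the first minimum, as gas-phase electronic energy. The step requires a climb of 21.9 kcal/mol to the saddle point. The barrier counts from a single arrangement and conformer of the partners, and a lower one is not ruled out. The step ends 5.6 kcal/mol above its start, which leaves a barrier that comes to 16.3 kcal/mol for the way back. This is one step of the cycle, from a complex taken as formed.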